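Which of six aryl azides meets the same nitro-bearing cyclopentene with the lowest barrier, and does anything else move from one azide to the next?

I will start with one member as drawn, the 4-fluorophenyl one: `Fc1ccc([N:2]=[N+:8]=[N-:7])cc1.O=[N+]([O-])[C:5]1=[CH:1]CCC1>>O=[N+]([O-])[C@:5]12CCC[C@H:1]1[N:7]=[N:8][N:2]2c1ccc(F)cc1`. The alkene partner is `O=[N+]([O-])[C:5]1=[CH:1]CCC1`, and it is the same molecule in all six reactions. Its ring double bond runs between C5, which carries the nitro group, and C1, which carries a hydrogen. The azide is `Fc1ccc([N:2]=[N+:8]=[N-:7])cc1`. Reading along its chain, N2 carries the aryl ring, N8 is the middle nitrogen with the formal plus charge, and N7 is the end nitrogen with the formal minus charge.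

Now the bonds. Two bonds form in the same step, N2-C5 and N7-C1. As drawn, N2-N8 drops to a single bond, and C5-C1 drops to a single bond as well. The product is `O=[N+]([O-])[C@:5]12CCC[C@H:1]1[N:7]=[N:8][N:2]2c1ccc(F)cc1`. Its new ring has five atoms, N2, N8, N7, C1 and C5, and it shares the C5-C1 edge with the old carbon ring. The nitro group stays on C5 and the aryl ring stays on N2, and these two atoms are now bonded to each other. In every member the reacting atoms form a ring of five atoms at the transition state.

What differs is the group on N2, and it helps to sort the azides by where that group stands on the aryl ring. In the 4-fluorophenyl member and in the 4-cyanophenyl member, `N#Cc1ccc([N:2]=[N+:8]=[N-:7])cc1`, the group stands straight across the ring from the carbon bound to N2. Three azides have one ring carbon between the group and the carbon bound to N2: the 3-fluorophenyl member `[N-:7]=[N+:8]=[N:2]c1cccc(F)c1`, the 3-cyanophenyl member `N#Cc1cccc([N:2]=[N+:8]=[N-:7])c1` and the 3-chlorophenyl member `[N-:7]=[N+:8]=[N:2]c1cccc(Cl)c1`. The 2-chlorophenyl member, `[N-:7]=[N+:8]=[N:2]c1ccccc1Cl`, has its chlorine on the ring carbon right beside the carbon bound to N2. Sorted the other way, by the kind of group, the six fall into three pairs: two with fluorine, two with chlorine and two with the cyano group. In each azide the group sits on the aryl ring, away from the four atoms that gain the new bonds.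

That leaves some plain questions for anyone choosing an azide. Does the place of the group on the ring matter to the height of the barrier? Does the kind of group matter? And does the energy of the whole reaction shift along with it?

Some ground rules for the energies come in here: here the level is ωB97M-V/def2-TZVP//B3LYP-D3(BJ)/def2-SVP in the gas phase, energies are told in electronic energy and a barrier is measured from the separated molecules, save where something else is named. For the climb itself, in rising order of the barrier in electronic energy above the separated molecules at ωB97M-V/def2-TZVP//B3LYP-D3(BJ)/def2-SVP in the gas phase: the 2-chlorophenyl member, 12.9 kcal/mol; the 4-fluorophenyl member, 14.9 kcal/mol, and the 3-chlorophenyl member, 15.2 kcal/mol, and the 3-cyanophenyl member, 15.4 kcal/mol, and the 3-fluorophenyl member, 15.4 kcal/mol, and the 4-cyanophenyl member, 15.7 kcal/mol, about the same. Across the six azides the calculation finds a range of 2.8 kcal/mol between the lowest and the highest value of the barrier in electronic energy above the separated molecules at ωB97M-V/def2-TZVP//B3LYP-D3(BJ)/def2-SVP in the gas phase in the series.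

Now one other quantity at a time, beginning with the energy of the reaction from start to finish. Does it change from azide to azide? For the overall step, in rising order of the reaction energy in electronic energy between the separate, relaxed molecules of the two sides at ωB97M-V/def2-TZVP//B3LYP-D3(BJ)/def2-SVP in the gas phase: the 2-chlorophenyl member, -35.0 kcal/mol, and the 3-fluorophenyl member, -34.3 kcal/mol, and the 4-cyanophenyl member, -34.3 kcal/mol, and the 3-chlorophenyl member, -34.1 kcal/mol, and the 3-cyanophenyl member, -34.1 kcal/mol, and the 4-fluorophenyl member, -34.0 kcal/mol, about the same.

Next I turn from energies to the structure at the top of the climb. How far has each new bond come there, and does the azide with chlorine beside N2 look different from its neighbours? A word on the yardstick: the bond orders are of Wiberg's kind, in the IAO basis, at B3LYP-D3(BJ)/def2-SVP. To begin with the position along the path, the transition state is early in all six members.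

Take the azide with the ortho chlorine, the one drawn above with chlorine beside the carbon bound to N2. N2-C5 has made 29% of its change in bond order at the transition state of the 2-chlorophenyl member, and N7-C1 has made 43% of its change in bond order. On average the two forming bonds stand at 36% of their change in bond order.

Now set beside it an azide with its group straight across the ring. N2-C5 has made 28% of its change in bond order at the transition state of the 4-fluorophenyl member, and N7-C1 has made 42% of its change in bond order. On average the two forming bonds stand at 35% of their change in bond order.

The azides with one ring carbon between the group and the carbon bound to N2 come next. On average the two forming bonds stand at 35% of their change in bond order at the transition state of the 3-chlorophenyl member, and on average the two forming bonds stand at 35% of their change in bond order at the transition state of the 3-fluorophenyl member.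

Distances are easier for a synthetic chemist to picture than percentages, so I look at the new bond at the end nitrogen. What does the separation look like in the optimised structures? They have N7-C1 at 2.01 Å at the transition state of the 2-chlorophenyl member, N7-C1 at 2.03 Å at the transition state of the 4-fluorophenyl member and N7-C1 at 2.03 Å at the transition state of the 3-chlorophenyl member.

One last question remains on the shape of the top of the climb: how evenly do the two new bonds form across the azides? The computed structures give a synchronicity of 0.80 at the transition state of the 2-chlorophenyl member, and beside it stands a synchronicity of 0.81 at the transition state of the 4-cyanophenyl member.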